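In `CC1N[CH:1](C)[CH2:7][N:8]=[CH:4]1>>CC(N[CH2:1]C)[CH:4]=[N+:8]=[CH-:7]`, C1-H7 has to be made, and C7-H7 and C1-C7 have to be broken. The steps classed with this one are steps that start from one molecule, taken from two public data sets and computed anew; they share one pattern of bonds with it: a carbon-hydrogen bond forms, a carbon-carbon bond breaks, a carbon-hydrogen bond breaks and a carbon-nitrogen single bond becomes a double bond. The sorting looks at the changing bonds and at which of them share an atom, at nothing beyond in the molecule; the members hold up to 10 non-hydrogen atoms. The reactant `CC1[CH:4]=[N:8][CH2:7][CH:1](C)N1` is a six-membered ring with two nitrogen atoms facing each other across it: N8 and an amine nitrogen that carries one hydrogen. Going round from N8, the ring holds C4, a carbon bearing a methyl group, the amine nitrogen, C1 and C7. N8 and C4 are joined by a double bond, and C4 bears one hydrogen. C7 is a methylene carbon, with H7 as one of its two hydrogens, and it is bonded to N8 and C1. C1 bears one hydrogen and a methyl group. C7-N8 rises to a double bond. At the saddle point three of the five named atoms form a ring, and the other named atoms lie outside it. The product `[CH-:7]=[N+:8]=[CH:4]C(C)N[CH2:1]C` is an open chain: C1, with the former H7 as its new hydrogen, is the methylene carbon of an ethyl group on the amine nitrogen, and C7 is a terminal carbon with one hydrogen and a formal negative charge, double-bonded to N8, which bears a formal positive charge. Geometries from B3LYP-D3(BJ)/def2-SVP; on them electronic energies in the gas phase, barriers from the minimum at the reactant end of the path. +1.5 kcal/mol: by so much this step's barrier moves from M06-2X/def2-TZVP, 81.3 kcal/mol, to ωB97M-V/def2-TZVP, 82.8 kcal/mol. Over 94 steps of the class, computed alike, that change has a median of -0.3 kcal/mol; its middle eight tenths run from -1.1 kcal/mol to +1.1 kcal/mol: this step lies over the upper end of that span. The class's median move is small, -0.3 kcal/mol, so it is the allowance that counts; the barrier at ωB97M-V/def2-TZVP of a next step computed alike is estimated by its barrier at M06-2X/def2-TZVP with the class's median added, give or take 1.4 kcal/mol: eight of ten or more of the counted steps lay inside. This step's own barriers, 81.3 kcal/mol at M06-2X/def2-TZVP and 82.8 kcal/mol at ωB97M-V/def2-TZVP, differ by 1.5 kcal/mol; once the median is added the distance is 1.8 kcal/mol (the sum: 81.0 kcal/mol): outside the allowance; on this step the median added makes the miss larger, not smaller. This step belongs to the 94 steps counted.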